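The bonds to be made and broken stand in `C=N[CH:2]([N:5]=C)[O:6][CH:8]=O>>C=N[CH:2]=[O:6].C=[N:5][CH:8]=O`: C8-N5 forms, O6-C8 breaks and C2-N5 breaks. In this step, as in every member of its class, a carbon-nitrogen bond forms, a carbon-nitrogen bond breaks, a carbon-oxygen bond breaks and a carbon-oxygen single bond becomes a double bond; the members are steps that start from one molecule, all from two public data sets and recomputed here. In the steps of one class the same bonds change and the same ones share an atom; the members have at most 10 non-hydrogen atoms.

The reactant is one open-chain molecule, a formate ester. C2 is a methine carbon: it bears one hydrogen and three heteroatoms, namely O6 and two imine nitrogens, N5 and an unlabelled one. Each of these nitrogens carries a methylene end through a double bond. O6 is the ester oxygen, singly bonded to C2 and to C8. C8 is the formyl carbon, with one hydrogen and a double bond to its own oxygen. In the step, C2-O6 rises to a double bond. At the saddle point the reacting atoms C2, N5, C8 and O6 form a ring of four atoms. Two molecules of one constitution emerge, `C=N[CH:2]=[O:6]` and `C=[N:5][CH:8]=O`. In the one, C2 now bears a double bond to O6 beside its hydrogen and the unlabelled imine nitrogen. In the other, N5 now bears C8 as a formyl group on the nitrogen of its methylene imine.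

On geometries from B3LYP-D3(BJ)/def2-SVP throughout: electronic energies in the gas phase, with barriers from the minimum at the reactant end of the path. 36.5 kcal/mol at M06-2X/def2-TZVP, 35.4 kcal/mol at ωB97M-V/def2-TZVP: this step's barrier moves by -1.1 kcal/mol between the two. Its class, 128 steps computed alike, has a median of -2.5 kcal/mol for that change, with eight of ten from -3.8 kcal/mol to -1.5 kcal/mol: this step lies over the upper end of that span. Take the barrier at M06-2X/def2-TZVP of a next step computed alike and add the median of its class; the barrier at ωB97M-V/def2-TZVP should lie within 1.3 kcal/mol of that: of the steps counted, eight of ten or more bear that out. For this step the sum of 36.5 kcal/mol and the median is 34.0 kcal/mol; the barrier at ωB97M-V/def2-TZVP is 35.4 kcal/mol, 1.4 kcal/mol away, outside the allowance; without the median the distance is 1.1 kcal/mol; here the barrier at M06-2X/def2-TZVP taken as it is lies nearer than the sum. The 128 steps counted include this step.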